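Student: When `C/N=[N+](\C)[N-]C(C)=O` meets `C=CC(=O)OC`, which bonds change, and how does the path run from one end to the other?

Tutor: Let us start with what the drawings tell us, atom by atom. In `CC(=O)[N-:7]/[N+:9](C)=[N:5]/C`, N7 carries the formal negative charge and an acetyl group. N9, its neighbour, carries the formal positive charge and a methyl group. N5 is joined to N9 by a double bond and carries a methyl group of its own. In `COC(=O)[CH:8]=[CH2:3]`, C8 carries the ester group, and C3 is the methylene end of the double bond.

Now write the whole change, with the same labels: `CC(=O)[N-:7]/[N+:9](C)=[N:5]/C.COC(=O)[CH:8]=[CH2:3]>>COC(=O)[C@@H:8]1[N:7](C(C)=O)[N:9](C)[N:5](C)[CH2:3]1`. As drawn, from left to right, this step is a 1,3-dipolar cycloaddition of an azimine to an alkene. Two bonds form: N5-C3 and N7-C8. The new N7-C8 bond joins the atom bearing the acetyl group to the atom bearing the ester group. The new N5-C3 bond joins a methyl-bearing nitrogen to the methylene end. N5-N9 drops to a single bond, and C3-C8 drops to a single bond. In the product as drawn, the acetyl group stays on N7, the ester group stays on C8, and N9 and N5 keep their methyl groups. The formal charges on N7 and N9 are gone. The product as drawn holds a five-membered ring. The calculated transition state has the shape endo, with the ester carbonyl group s-cis to the reacting C3-C8 double bond.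

The drawings leave two questions open. Where on the path does the transition state lie? And do the two new bonds change together or one after the other?

To follow the path we need two conventions. Unless something else is named, an energy here is an electronic energy at B3LYP-D3(BJ)/def2-SVP in the gas phase, and a barrier is counted from the complex of the two partners. Bond orders are Wiberg bond orders in the IAO basis and charges are IAO charges.

Take the transition state. The transition state lies at 49% of the stretch of the path in which the bonds change. In the molecule there, look at the two contacts that the drawings marked as new bonds: at 49% of the stretch of the path in which the bonds change the electronic energy at B3LYP-D3(BJ)/def2-SVP in the gas phase is 12.4 kcal/mol above the complex of the two partners, with N5-C3 at 1.88 Å (bond order 0.53), N7-C8 at 2.32 Å (0.24). The climb to this saddle point comes out as a barrier of 12.4 kcal/mol in electronic energy above the complex of the two partners at B3LYP-D3(BJ)/def2-SVP in the gas phase. Beside it stands a barrier of 18.4 kcal/mol in electronic energy above the complex of the two partners at ωB97M-V/def2-TZVP//B3LYP-D3(BJ)/def2-SVP in the gas phase. Judged by how far the bond changes have come, the transition state is early.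

Which of the two new bonds has come further at this saddle point? At the transition state, N7-C8 is less advanced than N5-C3.

And over the whole stretch, what is the sequence? Along the path N5-C3 changes before N7-C8. For each bond there is a midway mark: N5-C3 reaches half of its change at 48% of the stretch of the path in which the bonds change, and N7-C8 reaches half of its change at 72% of that stretch. How many stages are there? The path has a single stage.

Now move on past the saddle point and look at the same two contacts once more. At 76% of the stretch of the path in which the bonds change the electronic energy at B3LYP-D3(BJ)/def2-SVP in the gas phase is 5.3 kcal/mol above the complex of the two partners, with N5-C3 at 1.54 Å (bond order 0.89), N7-C8 at 1.99 Å (0.54).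

The point at 76% of that stretch is not the path's end: its energy stands 27.6 kcal/mol above the minimum at the product end of the path. The step as a whole carries a -22.3 kcal/mol reaction energy in electronic energy between the minima at the two ends of the path at B3LYP-D3(BJ)/def2-SVP in the gas phase.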